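`CC(=O)N(C)c1ccc[c:5]([C:3](=O)[N:6]=[N+:1]=[N-:4])c1`

A: Start with the drawing. Ring carbon C5 carries the carbonyl carbon C3, and C3 carries the azide chain N6, N1, N4. One ring carbon away from C5 stands a ring carbon bearing an amide nitrogen with a methyl and an acetyl group. The reaction as drawn is `CC(=O)N(C)c1ccc[c:5]([C:3](=O)[N:6]=[N+:1]=[N-:4])c1>>CC(=O)N(C)c1ccc[c:5]([N:6]=[C:3]=O)c1.[N:1]#[N:4]`.

B: Which bonds have to change?

A: C5-N6 forms, while C5-C3 and N6-N1 break. N1 and N4 leave as dinitrogen, and N1-N4 rises to a triple bond. C3 stays on N6 and on its oxygen, and C3-N6 rises to a double bond. As drawn, from left to right, this step is a Curtius rearrangement.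

B: Does C5 shift from C3 to N6 in the same step as N1 leaves, or is there an intermediate on the way?

A: Along the path the bonds change in one stage.

B: What does the saddle point look like?

A: The optimised structure has lengths of 2.12 Å for C5-N6 and 1.56 Å for C5-C3 and 1.77 Å for N6-N1 at the transition state. The path opens with C5-C3 at 1.49 Å at the reactant end of the path and N6-N1 at 1.24 Å.

B: How far has each bond come there?

A: The bond orders are of Wiberg's kind, in the IAO basis and the charges are IAO charges, at B3LYP-D3(BJ)/def2-SVP. N6-N1 stands at 65% of its change in bond order at the transition state. C5-C3 stands at 22% of its change in bond order, and C5-N6 stands at 16% of its change in bond order. Along the path C5-N6 lags behind N6-N1, and along the path C5-C3 lags behind N6-N1.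

B: And the bonds inside the chain?

A: Here the saddle point has a bond order of 1.41 for C3-N6 at the transition state and a bond order of 2.86 for N1-N4.

B: Where does that place it between reactant and product?

A: On average the three forming and breaking bonds stand at 34% of their change in bond order, and this is an early transition state.

B: How high is the climb, and where does the step end?

A: The level is ωB97X-D/def2-SVP//B3LYP-D3(BJ)/def2-SVP in the gas phase and the energies are given in free energy (harmonic, 1 atm), unless something else is named; a barrier is counted from the reactant at its lowest located minimum. The calculation gives a barrier of 37.9 kcal/mol in free energy (harmonic, 1 atm) above the reactant at its lowest located minimum at ωB97X-D/def2-SVP//B3LYP-D3(BJ)/def2-SVP in the gas phase. The step closes with a -59.9 kcal/mol reaction energy in free energy (harmonic, 1 atm) between the separate, relaxed molecules of the two sides at ωB97X-D/def2-SVP//B3LYP-D3(BJ)/def2-SVP in the gas phase. On the same geometries the more reliable ωB97M-V/def2-TZVP puts this step's barrier 11.5 kcal/mol lower than ωB97X-D/def2-SVP does. For steps of this kind ωB97M-V/def2-TZVP puts the reaction energy about 7 kcal/mol lower than ωB97X-D/def2-SVP does, which would make it about -67 kcal/mol in free energy for this step.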